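The methoxy member: `CO[B:8](OC)[C@H:9]1[CH:4]=[CH:2][CH:5]=[C:6]1OC>>CO[B:8](OC)[C@@H:4]1[CH:9]=[C:6](OC)[CH:5]=[CH:2]1`. The 4-pyridyl member: `CO[B:8](OC)[C@H:9]1[CH:4]=[CH:2][CH:5]=[C:6]1c1ccncc1>>CO[B:8](OC)[C@@H:4]1[CH:9]=[C:6](c2ccncc2)[CH:5]=[CH:2]1`. As drawn, from left to right, either reaction is a [1,5]-sigmatropic shift of a boryl group around a cyclopentadiene ring.

The single change between the two structures is the group on C6: the methoxy member has a methoxy group there, bound through its oxygen, and the 4-pyridyl member has a pyridine ring, bound through the carbon across from the ring nitrogen. Everything else in the drawings is identical. Each reactant is a cyclopentadiene, a five-membered all-carbon ring with two double bonds, carrying a boryl group with two methoxy groups on boron. Note to self: that pair on B8 belongs to both members, and the changed group is the one on C6.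

Ring order, read off the labels: C9, C4, C2, C5, C6, and back to C9. C9 is the saturated ring carbon, holding one hydrogen and B8; the double bonds are C4-C2 and C5-C6. In both members B8-C4 forms and B8-C9 breaks, so boron ends up on the ring neighbour of its old carbon. In the ring, C9-C6 rises to a double bond and C2-C5 rises to a double bond, while C4-C2 drops to a single bond and C5-C6 drops to a single bond. The changed group stands on C6, next to C9, the atom that loses boron; C6 has no bond to boron on either side and is not bonded to C4. Each product is again a cyclopentadiene: C4 is now the saturated ring carbon, holding one hydrogen and B8, and C6 bears the changed group at one end of the C9-C6 double bond.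

The zero of both barriers is the reactant at its lowest located minimum; electronic energy and the gas phase hold for every barrier here; the geometries come from B3LYP-D3(BJ)/def2-SVP for both levels; which barrier is the lower is said only for gaps over 1.0 kcal/mol. At M06-2X/def2-TZVP, the methoxy member has a barrier of 14.3 kcal/mol and the 4-pyridyl member one of 13.0 kcal/mol; between the two lies a gap of 1.3 kcal/mol, the 4-pyridyl member being the lower. For the methoxy member the barrier at ωB97M-V/def2-TZVP is 15.6 kcal/mol, for the 4-pyridyl member it is 14.4 kcal/mol, a gap of 1.2 kcal/mol with the 4-pyridyl member as the lower. Going from M06-2X/def2-TZVP to ωB97M-V/def2-TZVP, the barrier of the methoxy member moves by +1.3 kcal/mol, that of the 4-pyridyl member by +1.4 kcal/mol: the gap (the 4-pyridyl member's barrier less the methoxy member's) goes from -1.3 kcal/mol to -1.2 kcal/mol and so moves by 0.1 kcal/mol. For the 71 pairs counted in this class, which 53 reactions make up, a barrier's move has a median size of 0.8 kcal/mol, a gap's move one of 0.2 kcal/mol, and eight of ten gaps move by no more than 0.3 kcal/mol; among the 37 pairs with a called gap at M06-2X/def2-TZVP the order is the same at ωB97M-V/def2-TZVP for 33, the other way round for none and too close to call for 4; this pair is one of those counted. Turning to a further pair of the class, take the gap at M06-2X/def2-TZVP as the estimate of the gap at ωB97M-V/def2-TZVP, usually to within 0.3 kcal/mol; against a gap's 0.2 kcal/mol, a barrier's own median move is 0.8 kcal/mol: twice as much or more; the 0.3 kcal/mol comes from the spread of the gaps' moves and holds nothing of the error of either level. The gap of this pair moves by 0.1 kcal/mol, which lies within the 0.3 kcal/mol of eight in ten; and the order stands: the lower barrier is the 4-pyridyl member's at M06-2X/def2-TZVP and at ωB97M-V/def2-TZVP.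

How often such an estimate holds was counted on some computed cases of the class; for further cases it may hold less often.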